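`Cl[C:4]#[N+:2][O-:8].C[C:1]1=[CH:3]CCC1=O`

Five atoms make up the ring in which the bonds change: C4, N2 and O8 from one molecule, C1 and C3 from the other. The chlorine-bearing molecule, `[O-:8][N+:2]#[C:4]Cl`, is a chain of four atoms and contains no hydrogen. Chlorine sits on C4, a triple bond joins C4 to N2, and O8 is the end atom on N2. N2 carries the formal positive charge and O8 the formal negative charge.

The other molecule, `C[C:1]1=[CH:3]CCC1=O`, is a ketone built on a five-membered ring. Its carbon-carbon double bond lies between C1 and C3. C1 bears a methyl group and is bonded to the carbonyl carbon. C3 bears one hydrogen and is bonded to a ring methylene group, and a second methylene group links that one to the carbonyl carbon.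

The whole change, with labels, is `Cl[C:4]#[N+:2][O-:8].C[C:1]1=[CH:3]CCC1=O>>C[C@:1]12C(=O)CC[C@H:3]1[O:8][N:2]=[C:4]2Cl`. In one step, C4-C1 forms and O8-C3 forms, C1-C3 drops to a single bond, and the triple bond C4-N2 becomes a double bond.

The product, `C[C@:1]12C(=O)CC[C@H:3]1[O:8][N:2]=[C:4]2Cl`, holds two five-membered rings that share one carbon-carbon bond. The shared bond is C1-C3, and the new ring runs from C1 through C4, N2 and O8 to C3. Chlorine stays on C4, which now carries the double bond to N2. The methyl group stays on C1, whose other three neighbours are the carbonyl carbon, C3 and C4. C3 keeps its hydrogen and its ring methylene neighbour and now also carries O8. The ketone remains intact in the original ring, with its carbonyl carbon bonded to C1. Both C1 and C3 are drawn as stereocentres.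

As drawn, this reaction is a 1,3-dipolar cycloaddition of a nitrile oxide to an alkene; a card of that class is counted over 34 such reactions that we have computed ourselves, each with a path that joins its two ends; all of them pair a nitrile oxide with a cyclic enone, come from parent structures in which the group on the nitrile oxide's carbon and the group on the double-bond carbon beside the carbonyl carbon of the cyclopentenone are varied, and have 10 to 12 non-hydrogen atoms in all. Energies are electronic energies at ωB97M-V/def2-TZVP//B3LYP-D3(BJ)/def2-SVP in the gas phase; a barrier counts from the separated molecules. From 8.8 kcal/mol to 15.0 kcal/mol run the middle eight tenths of the card's barriers; the median of all is 12.2 kcal/mol. Tried on its own members, each left out in turn, the median of the others misses the calculated barrier by 2.3 kcal/mol on the mean; 41% of these estimates lie within two kcal/mol. For this reaction the estimate, the median of the other members, is 12.3 kcal/mol. Calculated, the barrier is 8.8 kcal/mol. That lies at the lower edge of the span of the card's middle eight tenths. The estimate came out 3.5 kcal/mol too high, a miss larger than the card's mean error of 2.3 kcal/mol. At the saddle point, C4-C1: between 2.11 Å and 2.26 Å in eight of ten of the card's reactions, 2.21 Å by the card's estimate, 2.28 Å in the calculation; O8-C3: between 2.16 Å and 2.56 Å in eight of ten of the card's reactions, 2.30 Å by the card's estimate, 2.31 Å in the calculation. By how far its bonds have changed, this is an early transition state.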